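The ring in which the bonds change in `CC(C)O/[CH:5]=[CH:2]\[CH2:6][O:4][CH:3]=[CH2:8]>>CC(C)O[C@H:5]([CH2:8][CH:3]=[O:4])[CH:2]=[CH2:6]` has six atoms at the saddle point, C5, C2, C6, O4, C3 and C8, and its shape is a chair. The reactant holds these atoms in an open chain. C5 carries the isopropoxy group and is double-bonded to C2; C2 is attached to the methylene carbon C6; C6 is attached to O4; O4 is attached to C3; and C3 is double-bonded to the terminal methylene carbon C8. On the C5-C2 double bond, the isopropoxy group and C6 stand cis as drawn. The two ends of this stretch, C5 and C8, share no bond in the reactant. C8-C5 forms, and it is the one new bond of the step. O4-C6 breaks, and it is the one bond lost. C2-C5 drops to a single bond and C8-C3 drops to a single bond. C6-C2 rises to a double bond and C3-O4 rises to a double bond. Read on the product, C3 is an aldehyde carbon bearing O4, linked through the methylene carbon C8 to C5. C5 bears a hydrogen, the isopropoxy oxygen, C8 and C2, four different groups, so it is a stereocentre as drawn. How high is the barrier to this reorganisation?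

Energies are electronic, at B3LYP-D3(BJ)/def2-SVP; the barrier is counted from the minimum at the reactant end of the path; each number in a solvent rests on single points at the gas-phase geometries and is set against the gas phase; 0.5 kcal/mol or less counts as about the same. For the step as drawn, the calculation gives a barrier of 25.7 kcal/mol in the gas phase. C5 is the carbon that bears the isopropoxy group in both structures. Acetonitrile lowers the barrier by 1.8 kcal/mol in the conductor-like model and lowers it by 1.5 kcal/mol in SMD. O4 is bonded to C6 and C3 in the reactant and to C3 alone in the product. Toluene lowers the barrier by 0.9 kcal/mol in the conductor-like model and lowers it by 0.8 kcal/mol in SMD. C6 is a methylene carbon in the reactant and a terminal alkene carbon in the product. In the conductor-like model the barrier comes out 0.9 kcal/mol lower in acetonitrile than in toluene. The charges are IAO charges. The labelled atoms are C5, C2, C6, O4, C3 and C8 as drawn, and at them C8-C5 forms, O4-C6 breaks, C3-O4 and C6-C2 rise to double bonds, and C8-C3 and C2-C5 drop to single bonds. At the transition state the labelled atoms bear 0.32 e more charge, signs aside, than at the reactant end of the path. Take 100 steps computed alike whose labelled atoms bear over 0.10 e more charge, signs aside, at the transition state: acetonitrile in the conductor-like model lowers the barrier in 64 of them, leaves it about the same in 20 and raises it in 16; this step is among the 64 with the lower barrier; in SMD acetonitrile lowers this step's barrier.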